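Take the step as drawn, `CC(C)/[CH:5]=[S+:9]/[O-:7].Fc1ccc([C:8]#[CH:4])cc1>>CC(C)[C@@H:5]1[S:9][O:7][CH:4]=[C:8]1c1ccc(F)cc1`, and look at what sits on the reacting atoms. C5 carries an isopropyl group and a hydrogen, and it is double-bonded to S9, which bears O7. S9 has a formal positive charge and O7 a formal negative one. On the alkyne, C8 carries the para-fluorophenyl ring, and C4 carries a lone hydrogen.

The step drawn here, read from left to right, is a 1,3-dipolar cycloaddition of a sulfine (a thiocarbonyl oxide) to an alkyne.

So which bonds must change? C5-C8 and O7-C4 form, C5-S9 drops to a single bond, and C8-C4 drops to a double bond. The product is a ring of five atoms: C5, S9, O7, C4 and C8.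

What could you say from the structures alone? The forecaster reasoned that nothing would break outright. It reasoned that the cost should lie in bending the alkyne and pyramidalizing C5 as the termini meet, and that the frontier orbital match should matter too. The forecaster judged the dipole moderately reactive and the alkyne weakly activated. The forecaster expected the reaction to release energy since two new single bonds should replace one pi bond in each partner. It reasoned that the weak sulfur-oxygen bond should give part of that back, and that the new ring should do the same.

Now you need a convention: the level is ωB97M-V/def2-TZVP//B3LYP-D3(BJ)/def2-SVP in the gas phase and the energies are given in electronic energy, unless something else is named; a barrier is counted from the separated molecules. How high is the climb? The calculation gives a barrier in electronic energy above the separated molecules at ωB97M-V/def2-TZVP//B3LYP-D3(BJ)/def2-SVP in the gas phase that comes to 21.7 kcal/mol. Concerning that height, the blind forecast of 21.0 kcal/mol for the barrier in electronic energy above the separated molecules at ωB97M-V/def2-TZVP//B3LYP-D3(BJ)/def2-SVP in the gas phase was 0.7 kcal/mol too low, which counts as a hit.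

But which energy do you mean? Zero-point energy is the vibrational energy that a molecule keeps even at absolute zero. Counting it, you arrive at a barrier in electronic energy with zero-point energy above the separated molecules at ωB97M-V/def2-TZVP//B3LYP-D3(BJ)/def2-SVP in the gas phase that comes to 22.6 kcal/mol. Enthalpy brings a barrier in enthalpy above the separated molecules at ωB97M-V/def2-TZVP//B3LYP-D3(BJ)/def2-SVP in the gas phase that comes to 22.2 kcal/mol. Free energy comes next, with a barrier in free energy (harmonic, 1 atm) above the separated molecules at ωB97M-V/def2-TZVP//B3LYP-D3(BJ)/def2-SVP in the gas phase that comes to 35.0 kcal/mol. And the low modes? Their treatment leads to a barrier in free energy (low modes after Grimme, 1 atm) above the separated molecules at ωB97M-V/def2-TZVP//B3LYP-D3(BJ)/def2-SVP in the gas phase that comes to 36.2 kcal/mol. What about the standard state? Here you meet a barrier in free energy (harmonic, 1 M) above the separated molecules at ωB97M-V/def2-TZVP//B3LYP-D3(BJ)/def2-SVP in the gas phase that comes to 33.1 kcal/mol and a barrier in free energy (low modes after Grimme, 1 M) above the separated molecules at ωB97M-V/def2-TZVP//B3LYP-D3(BJ)/def2-SVP in the gas phase that comes to 34.4 kcal/mol.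

Where does the count begin? So far every climb has started from the separated molecules. Now start it at the complex of the two partners, and you find a barrier in electronic energy above the complex of the two partners at ωB97M-V/def2-TZVP//B3LYP-D3(BJ)/def2-SVP in the gas phase that comes to 27.0 kcal/mol. From that same complex the computed free energy gives a barrier in free energy (low modes after Grimme, 1 atm) above the complex of the two partners at ωB97M-V/def2-TZVP//B3LYP-D3(BJ)/def2-SVP in the gas phase that comes to 28.6 kcal/mol. How far apart do the two zeros lie? Counted from the complex of the two partners the barrier in electronic energy at B3LYP-D3(BJ)/def2-SVP in the gas phase is 8.0 kcal/mol higher than counted from the separated molecules. One caution: in a basis of this size each partner borrows the other's basis functions once the two are close, which lowers the complex and the transition state by a few kcal/mol against the separated molecules (basis-set superposition).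

Where does the step lead? The path ends with a -52.1 kcal/mol reaction energy in electronic energy between the separate, relaxed molecules of the two sides at ωB97M-V/def2-TZVP//B3LYP-D3(BJ)/def2-SVP in the gas phase. The two ends have a -46.7 kcal/mol reaction energy in electronic energy between the minima at the two ends of the path at ωB97M-V/def2-TZVP//B3LYP-D3(BJ)/def2-SVP in the gas phase. The step also shows a -57.5 kcal/mol reaction energy in electronic energy between the minima at the two ends of the path at B3LYP-D3(BJ)/def2-SVP in the gas phase. The blind forecast of -38.0 kcal/mol for the reaction energy in electronic energy between the separate, relaxed molecules of the two sides at ωB97M-V/def2-TZVP//B3LYP-D3(BJ)/def2-SVP in the gas phase was 14.1 kcal/mol too high.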